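Bonds to make and break, read off `C[C:6](=O)[C@H:3]1[CH2:1][C@H:9]1C>>C[C:6](=O)[C@H:9](C)[CH:3]=[CH2:1]`. C9-C6 forms. C3-C6 breaks. C9-C1 breaks. That leaves C3-C1, drawn single in the reactant and double in the product, so it rises to a double bond.

What sits where in the reactant `C[C:6](=O)[C@H:3]1[CH2:1][C@H:9]1C`: C3, C1 and C9 make up the three-membered ring. C3 carries the acetyl group through its carbonyl carbon C6. C9 carries a methyl group. C1 is the ring methylene. In the product `C[C:6](=O)[C@H:9](C)[CH:3]=[CH2:1]` the ring is gone, the acetyl group stands on C9 next to the methyl group, and C3 and C1 are the two carbons of a vinyl group. So the net event is an acetyl shift between neighbouring ring carbons, with the ring opened at the bond opposite C3. The reacting atoms C6, C3, C1 and C9 form a ring of four atoms at the saddle point.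

Questions for myself. How close is C6 to each of its two partners at the saddle point? How wide open is the ring there? Which of the changing bonds has changed the smaller share?

Geometry: the calculation puts C9-C6 at 1.64 Å and C3-C6 at 1.54 Å and C9-C1 at 2.21 Å at the transition state. For the acetyl carbon that means C9-C6 at the transition state, 1.64 Å, is longer than C3-C6, 1.54 Å.

Before any bond order, a note on definitions: the bond orders are of Wiberg's kind, in the IAO basis and the charges are IAO charges, at B3LYP-D3(BJ)/def2-SVP on the data set's geometries. For the acetyl carbon the calculation finds that C9-C6 has made 76% of its change in bond order at the transition state, while C3-C6 has made 17% of its change in bond order. For the ring bond, C9-C1 has made 58% of its change in bond order. Comparing the two bonds on C6: C9-C6 is further along than C3-C6 at the transition state. Comparing the two breaking bonds: C9-C1 is further along than C3-C6 at the transition state, and the bond order of C3-C6 at the transition state, 0.84, is larger than that of C9-C1, 0.42. How is the future double bond doing? The calculation gives C3-C1 with a bond order of 1.45 at the transition state. How even is the whole set of changes? The calculation gives a synchronicity of 0.67 at the transition state.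

Does the saddle point look like the reactant or like the product? By the calculation, on average the three forming and breaking bonds stand at 50% of their change in bond order at the transition state, and the transition state is central.

Now the energies, with the convention noted once: barriers are counted from the reactant as the data set optimised it on its own; unless something else is named they are given in electronic energy, in the gas phase, at B3LYP-D3/TZVP. Bond orders and charges are ours, at B3LYP-D3(BJ)/def2-SVP on the geometries of the RGD1 data set; the energies are that set's own, at B3LYP-D3/TZVP; the set assigned the saddle point to this reaction with a trained classifier, and it reports no path followed from it at a DFT level. How high is the climb? The calculation gives a 79.7 kcal/mol barrier in electronic energy at B3LYP-D3/TZVP in the gas phase (above the reactant as the data set optimised it on its own). How do the two sides compare? The calculation gives a reaction energy of -4.0 kcal/mol in electronic energy at B3LYP-D3/TZVP in the gas phase (between the molecules of the two sides, each as the data set optimised it on its own). For the way back, the calculation gives a reverse barrier of 83.7 kcal/mol in electronic energy at B3LYP-D3/TZVP in the gas phase (above the product as the data set optimised it on its own).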